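`CO[C:4]1=[CH:3][C@@H:1](C2CC2)[C:6]1=O`

Let me read the drawing first. The ring has four members: C1, C3, C4 and C6. C4 carries a methoxy group. C1 carries a cyclopropyl group and one hydrogen. C6 carries the carbonyl oxygen. C3 bears one hydrogen and stands between C1 and C4. So the two substituents sit on ring atoms that are not neighbours. Here is the step as drawn: `CO[C:4]1=[CH:3][C@@H:1](C2CC2)[C:6]1=O>>CO[C:4](/[CH:3]=[CH:1]/C1CC1)=[C:6]=O`. As drawn, from left to right, this step is an electrocyclic ring opening of a cyclobutenone to a vinylketene.

Now I count what changes. The ring is gone on the right, so one ring bond must break. That bond is C6-C1. C3-C1 rises to a double bond. C4-C3 drops to a single bond. C6-C4 rises to a double bond. C6 ends up between C4 and the oxygen, with a double bond to each. The cyclopropyl group stays on C1 and the methoxy group stays on C4. Four bonds change in all, and only one of them breaks.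

I begin with what a forecaster expected from these structures. The forecaster expected the cyclopropyl group on C1 to rotate outward and away from the ketene. As a mild donor it should lower the barrier a little. The forecaster reasoned that the methoxy group on C4 would stabilise the reactant by conjugation with the carbonyl, but was mistaken about that conjugation: the group donates into the C4-C3 double bond, not into the carbonyl. On the forecaster's premise, the methoxy group should work against the gain from the cyclopropyl group. The forecaster concluded that the barrier would lie slightly below that of the unsubstituted parent. The forecaster reasoned that a ketone would become a less stable ketene. It expected the whole step to be close to thermoneutral or mildly uphill. The transition state should then lie near the middle of the path. The forecaster argued that bond breaking, rotation and reorganisation of the pi electrons would run in synchrony. The path should run in one stage through one transition state.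

I leave that there and walk the path from the reactant end. Before I quote an energy I fix my terms. What follows is electronic energy at B3LYP-D3(BJ)/def2-SVP in the gas phase wherever nothing else is named, with each barrier counted from the minimum at the reactant end of the path. By bond order is meant the Wiberg bond order in the IAO basis.

The one bond that breaks is my gauge. I look at C6-C1 near the start of the stretch. At 4% of the stretch of the path in which the bonds change the electronic energy at B3LYP-D3(BJ)/def2-SVP in the gas phase is 9.1 kcal/mol above the minimum at the reactant end of the path, with C6-C1 at 1.66 Å (bond order 0.85).

I note that and move on. Next I want the top of the climb. Where along the stretch does it stand? The transition state comes at 60% of the stretch of the path in which the bonds change. And where along the same stretch is C6-C1 midway through its change? C6-C1 reaches half of its change at 53% of that stretch. The blind forecast that the transition state would be central does not hold: judged by how far the bond changes have come, the transition state is late.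

How high is the top? The climb comes out as a barrier of 27.7 kcal/mol in electronic energy above the minimum at the reactant end of the path at B3LYP-D3(BJ)/def2-SVP in the gas phase. Beside it I set a barrier of 32.0 kcal/mol in electronic energy above the minimum at the reactant end of the path at ωB97M-V/def2-TZVP//B3LYP-D3(BJ)/def2-SVP in the gas phase. Now the height. The blind forecast of 28.0 kcal/mol for the barrier in electronic energy above the minimum at the reactant end of the path at B3LYP-D3(BJ)/def2-SVP in the gas phase was 0.3 kcal/mol too high, which counts as a hit. As for the shape of the path, the blind forecast that the path would run in one stage holds: along the path the bonds change in one stage.

One more stop remains, on the far side of the top. Again I look at C6-C1. At 97% of the stretch of the path in which the bonds change the electronic energy at B3LYP-D3(BJ)/def2-SVP in the gas phase is 20.0 kcal/mol above the minimum at the reactant end of the path, with C6-C1 at 2.56 Å (bond order 0.11). At 97% of that stretch the path is not yet at its end: the energy there lies 9.6 kcal/mol above the minimum at the product end of the path. The step as drawn has a reaction energy in electronic energy between the minima at the two ends of the path at B3LYP-D3(BJ)/def2-SVP in the gas phase that comes to 10.4 kcal/mol. At this level, and between these minima, the step is more uphill than the forecaster expected.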